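`CC(C)/[CH:3]=[S+:1]/[O-:4].Clc1cccc([C:9]#[CH:2])c1>>CC(C)[C@@H:3]1[S:1][O:4][CH:2]=[C:9]1c1cccc(Cl)c1`

`CC(C)/[CH:3]=[S+:1]/[O-:4].CC(C)(C)[C:9]#[CH:2]>>CC(C)[C@H:3]1[S:1][O:4][CH:2]=[C:9]1C(C)(C)C`

The two reactions drawn here belong to one class: read from left to right, each is a 1,3-dipolar cycloaddition of a sulfine (a thiocarbonyl oxide) to an alkyne.

What stays the same in the 3-chlorophenyl member and the tert-butyl member is the sulfine. Its C3 carries an isopropyl group and one hydrogen and is double-bonded to S1; S1 bears the formal positive charge and is joined to O4, which bears the formal negative charge. The second partner in each reaction is a terminal alkyne with the triple bond C9-C2: C2 carries a hydrogen, and C9 carries the group that differs. Two bonds form, the same two in both reactions: C3-C9 joins the carbon end of the sulfine to the substituted alkyne carbon, and O4-C2 joins its oxygen end to the alkyne carbon that bears hydrogen. No bond breaks as drawn. C3-S1 drops to a single bond, and C9-C2, triple in the alkyne, is a double bond in the product. The one change lies on C9, an atom that gains a bond. In the 3-chlorophenyl member, C9 is bonded to a benzene ring whose chlorine stands meta to that link, further off from the reacting atoms. In the tert-butyl member, C9 is bonded to a quaternary carbon bearing three methyl groups. Each product is a neutral ring of five atoms in the sequence C3, S1, O4, C2, C9, with the isopropyl group on C3 and the varied group on C9.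

No structure is optimised anew for either level: the geometries are those of B3LYP-D3(BJ)/def2-SVP; the barriers are given in electronic energy, in the gas phase; for either member a barrier is the height above the separated molecules; gaps of 1.0 kcal/mol or less are left uncalled.

At M06-2X/def2-TZVP, the 3-chlorophenyl member has a barrier of 21.1 kcal/mol and the tert-butyl member one of 26.4 kcal/mol: the two lie 5.3 kcal/mol apart, and the 3-chlorophenyl member has the lower barrier.

At ωB97M-V/def2-TZVP the calculation gives 20.7 kcal/mol for the 3-chlorophenyl member and 25.9 kcal/mol for the tert-butyl member; between the two lies a gap of 5.2 kcal/mol, the 3-chlorophenyl member being the lower.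

The barriers move by -0.4 kcal/mol for the 3-chlorophenyl member and by -0.5 kcal/mol for the tert-butyl member between M06-2X/def2-TZVP and ωB97M-V/def2-TZVP: the gap (the tert-butyl member's barrier less the 3-chlorophenyl member's) goes from +5.3 kcal/mol to +5.2 kcal/mol and so moves by 0.1 kcal/mol.

Over 566 counted pairs, made of 461 reactions of this class, the same change of level moves a barrier by 0.6 kcal/mol in the median and a pair's gap by 0.2 kcal/mol, sizes without sign; eight of ten gaps move by 0.5 kcal/mol or less; of the 259 pairs whose gap is called at M06-2X/def2-TZVP, the order at ωB97M-V/def2-TZVP is the same in 251, the reverse in none and too close to call in 8; this pair is one of those counted.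

When a further pair of the class is taken up, the estimate of the gap at ωB97M-V/def2-TZVP is the gap at M06-2X/def2-TZVP, to within 0.5 kcal/mol in eight cases of ten; the barriers themselves move at least twice as far: 0.6 kcal/mol in the median against 0.2 kcal/mol; the 0.5 kcal/mol comes from the spread of the gaps' moves and says nothing of the error of either level.

The gap of this pair moves by 0.1 kcal/mol, which lies within the 0.5 kcal/mol that covers eight cases of ten; the 3-chlorophenyl member has the lower barrier at M06-2X/def2-TZVP and at ωB97M-V/def2-TZVP alike: the order holds.

How often such an estimate holds was counted on some computed cases of the class; for further cases it may hold less often.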